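Which bonds does the step `CO[C:4](=[CH2:8])[O:1][CH2:9][C:3](c1ccoc1)=[CH2:5]>>CO[C:4]([CH2:8][CH2:5][C:3](c1ccoc1)=[CH2:9])=[O:1]` make and break, and what sits at its reacting atoms?

The step drawn here, read from left to right, is a Claisen-type [3,3]-sigmatropic rearrangement of an allyl vinyl or allyl aryl ether, sulfide or amine.

C8-C5 has to be made and O1-C9 has to be broken. The reactant `[CH2:8]=[C:4](OC)[O:1][CH2:9][C:3](=[CH2:5])c1ccoc1` is a ketene acetal: C4 carries a methoxy group and O1, and stands in a double bond to the methylene end C8. O1 links C4 to C9, a methylene carbon bonded to C3. C3 carries a furan ring, joined through a ring carbon that has no bond to the ring oxygen, and stands in a double bond to the methylene end C5. In the product `[CH2:9]=[C:3]([CH2:5][CH2:8][C:4](=[O:1])OC)c1ccoc1`, a methyl ester, C4-O1 rises to a double bond and C8-C4 drops to a single bond. C3-C5 drops to a single bond as well, and C9-C3 rises to a double bond. C8 and C5 are now two methylene carbons in a chain from the ester carbon C4 to C3, and C9 is the methylene end of the new alkene at C3. At the saddle point the six atoms O1, C4, C8, C5, C3 and C9 form a ring in the shape of a boat.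

As its zero a barrier has the reactant at its lowest located minimum; the structures are the gas-phase ones throughout, and a solvent model is laid on them in single-point calculations; the level is B3LYP-D3(BJ)/def2-SVP throughout, and the kind of energy is electronic. This step's barrier stands at 22.3 kcal/mol in the gas phase and at 22.1 kcal/mol in a conductor-like polarizable continuum model of acetonitrile; the shift with the change of medium is -0.2 kcal/mol. Taking the 2,229 counted steps of the class together, the barrier shifts by a median of -1.2 kcal/mol, in eight of ten steps by -2.1 kcal/mol to -0.2 kcal/mol; this step belongs to those counted and lies at the upper edge of that span. Should a further step of the class come up, take 1.2 kcal/mol off its barrier in the gas phase to estimate the one in the conductor-like model of acetonitrile; that estimate has a margin of 1.0 kcal/mol, the span's greatest distance from the median; what the margin covers is the shift's spread among the counted steps, not a model's error; with 1.0 kcal/mol of margin on 1.2 kcal/mol, eight cases of ten share the sign of the shift, while its size runs from -2.1 kcal/mol to -0.2 kcal/mol. This step's barrier by the rule is 22.3 kcal/mol less 1.2 kcal/mol, which is 21.1 kcal/mol; in the conductor-like model of acetonitrile the calculation finds 22.1 kcal/mol, so that 1.0 kcal/mol lies between the two, inside the margin; with nothing taken off the gap would be 0.2 kcal/mol: on this step the rule does worse than leaving the barrier as it is.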